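I start with the frontier orbital energies of the two molecules. Partner A is `CC(=O)[C:7]#[N+:6][O-:1]`, which bears O1, N6 and C7, and partner B is `[O:2]=[CH:8]c1cccs1`, which bears O2 and C8. The calculation has the HOMO of partner A at -7.6 eV at B3LYP-D3(BJ)/def2-SVP and the LUMO of partner A at -2.3 eV at B3LYP-D3(BJ)/def2-SVP. For the other molecule it has the HOMO of partner B at -7.1 eV at B3LYP-D3(BJ)/def2-SVP and the LUMO of partner B at -2.1 eV at B3LYP-D3(BJ)/def2-SVP. Which pairing of a filled orbital with an empty one sits closer? The gap from the HOMO of partner A to the LUMO of partner B at B3LYP-D3(BJ)/def2-SVP, 5.6 eV, is larger than the gap from the HOMO of partner B to the LUMO of partner A at B3LYP-D3(BJ)/def2-SVP, 4.8 eV.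

Now to what has to happen on the page. The drawn step is `CC(=O)[C:7]#[N+:6][O-:1].c1csc([CH:8]=[O:2])c1>>CC(=O)[C:7]1=[N:6][O:1][C@@H:8](c2cccs2)[O:2]1`. As drawn, from left to right, this step is a 1,3-dipolar cycloaddition of a nitrile oxide to a carbonyl group.

Reading the structures, C7 carries the acetyl group, and C8 carries the thiophene ring and one hydrogen. Two bonds form, C7-O2 and O1-C8, and a new ring of five atoms closes through C7, N6, O1, C8 and O2. The carbonyl bond O2-C8 drops to a single bond. C7-N6 is drawn as a triple bond in partner A and as a double bond in the product. That leaves me with some plain questions. Does the path stop at an intermediate on its way to the ring? How long are the new bonds at the saddle point, and how far has each one come? Where does that point lie between the starting materials and the ring?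

The path runs in one stage, and the saddle point is early. The saddle point has a single imaginary frequency of 435i cm-1. Of the stretching of the two forming bonds in the imaginary mode, C7-O2 makes up 72%. Its geometry shows 1.87 Å for C7-O2 and 2.26 Å for O1-C8 at the transition state. For comparison, the finished ring has a C7-O2 distance of 1.36 Å at the product end of the path and an O1-C8 distance of 1.44 Å.

Distances are only one measure of progress, and bond orders give another. Here, bond orders are Wiberg bond orders in the IAO basis and charges are IAO charges, at B3LYP-D3(BJ)/def2-SVP. The bond order of O1-C8 at the transition state, 0.24, is smaller than that of C7-O2, 0.38. C7-O2 stands at 37% of its change in bond order at the transition state, and O1-C8 stands at 26% of its change in bond order. On average the two forming bonds stand at 31% of their change in bond order. For the pair of new bonds, the calculation reports a synchronicity of 0.83 at the transition state. Among the bonds already in place, the saddle point has a bond order of 2.00 for C7-N6 at the transition state, a bond order of 1.48 for O2-C8 and a bond order of 1.39 for N6-O1.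

What a chemist planning this step wants next is the height of the climb. Unless something else is named, barriers are counted from the complex of the two partners and given in electronic energy, in the gas phase, at ωB97M-V/def2-TZVP//B3LYP-D3(BJ)/def2-SVP. The calculation gives a barrier that comes to 19.5 kcal/mol in electronic energy above the complex of the two partners at ωB97M-V/def2-TZVP//B3LYP-D3(BJ)/def2-SVP in the gas phase. And where does the step end? The computed answer is a reaction energy that comes to -26.3 kcal/mol in electronic energy between the minima at the two ends of the path at ωB97M-V/def2-TZVP//B3LYP-D3(BJ)/def2-SVP in the gas phase.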